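`[CH:7]#[N+:2][CH2-:1].C[C:6](C=O)=[CH2:8]`

Let us start with the bonds. Two new bonds have to be made, C7-C8 and C1-C6, and nothing in the drawing has to be broken outright. Here is the whole change with its labels: `[CH:7]#[N+:2][CH2-:1].C[C:6](C=O)=[CH2:8]>>C[C@:6]1(C=O)[CH2:1][N:2]=[CH:7][CH2:8]1`.

Look at the two molecules with me. The three-atom partner is `[CH:7]#[N+:2][CH2-:1]`. Its atoms run C7, N2, C1, with a formal positive charge on N2 and a formal negative charge on the methylene end C1. The other partner is `C[C:6](C=O)=[CH2:8]`. Its carbon-carbon double bond joins C6 and C8. C6 carries a methyl group and an aldehyde group, and C8 is a plain methylene end. What comes out? The product `C[C@:6]1(C=O)[CH2:1][N:2]=[CH:7][CH2:8]1` is a five-membered ring in which C6 has become a centre with four carbon neighbours. You can read two further changes off the drawing. C8-C6 drops to a single bond. The triple bond between C7 and N2 ends up as a double bond in the ring.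

That leaves you with several open questions. Where on the path does the transition state lie? How high is it? How do the two new bonds stand at that point, and how do they stand further on? Does the path run through in one go or in parts?

We need conventions in place, so take them down now. For the energies, what follows is electronic energy at B3LYP-D3(BJ)/def2-SVP in the gas phase wherever nothing else is named, with each barrier counted from the complex of the two partners. For everything electronic, the charges are IAO charges and the bond orders are of Wiberg's kind, in the IAO basis.

One word on geometry: in the transition state the aldehyde's carbonyl group is s-trans to the reacting double bond beside it. On the question of parts, the path has a single stage.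

Now walk along the path from the reactant end. The place to stop is the top of the energy profile, and the things to look at there are the two gaps, C7 to C8 and C1 to C6. In the calculation, at 26% of the stretch of the path in which the bonds change the electronic energy at B3LYP-D3(BJ)/def2-SVP in the gas phase is 4.5 kcal/mol above the complex of the two partners, with C7-C8 at 2.30 Å (bond order 0.29), C1-C6 at 2.69 Å (0.14). Where is that in terms of the bond changes? Judged by how far the bond changes have come, the transition state is early.

How high is the top, then? The path's own profile has a 4.5 kcal/mol barrier in electronic energy above the complex of the two partners at B3LYP-D3(BJ)/def2-SVP in the gas phase. A second energy evaluation on the same geometry yields a 6.6 kcal/mol barrier in electronic energy above the complex of the two partners at ωB97M-V/def2-TZVP//B3LYP-D3(BJ)/def2-SVP in the gas phase.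

Next, follow each new bond on its own and ask where it passes the midpoint of its change. For the bond at the unsubstituted end of the alkene, C7-C8 reaches half of its change at 41% of the stretch of the path in which the bonds change. For the bond to the carbon that carries the methyl and aldehyde groups, C1-C6 reaches half of its change at 59% of that stretch.

One more stop, on the product side. Keep your eye on the same two distances, on their bond orders, and on the energy relative to the complex. What do you find there? According to the computed path, at 77% of the stretch of the path in which the bonds change the electronic energy at B3LYP-D3(BJ)/def2-SVP in the gas phase is 32.1 kcal/mol below the complex of the two partners, with C7-C8 at 1.58 Å (bond order 0.95), C1-C6 at 2.16 Å (0.63).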